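Which way round do these two molecules join, and what barrier does each orientation have?

Start with what the drawings show. In `CC/[CH:5]=[N+:9](/C)[CH2-:8]`, N9 carries a methyl group and is bonded to two carbons: C5, which bears an ethyl group and one hydrogen, and C8, a methylene end. In `COC[C:3]#[CH:1]`, the triple bond joins C3, which bears the methoxymethyl group, to C1, which bears a hydrogen.

Each of the two carbons on nitrogen can bond to either alkyne carbon, and that gives the fork. On the path named substituted carbon at unsubstituted carbon, `CC/[CH:5]=[N+:9](/C)[CH2-:8].COC[C:3]#[CH:1]>>CC[C@@H:5]1[N:9](C)[CH2:8][C:3](COC)=[CH:1]1`, C5-C1 and C8-C3 form. On the path named substituted carbon at substituted carbon, `CC/[CH:5]=[N+:9](/C)[CH2-:8].COC[C:3]#[CH:1]>>CC[C@H:5]1[N:9](C)[CH2:8][CH:1]=[C:3]1COC`, C5-C3 and C8-C1 form. Either way a five-membered ring closes, C5-N9 drops to a single bond, and C1 and C3 end up joined by a double bond. With C5-C3 formed, the two carbons bearing substituents end up as ring neighbours; with C5-C1 formed, C1 stands between them.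

The forecaster reasoned that joining C5 to C3 would force the ethyl and methoxymethyl groups past each other on adjacent ring carbons. The forecaster argued that the ethyl group should enlarge the frontier coefficient on C5 and that the methoxymethyl group should shrink the acceptor coefficient on C3. The overlap should then be best with C5 at C1 and C8 at C3. The forecaster expected that the path joining C5 to C1 would have the lower barrier.

Unless something else is named, an energy here is an electronic energy at ωB97M-V/def2-TZVP on geometries from B3LYP-D3(BJ)/def2-SVP in the gas phase and a barrier is counted from the separated molecules. On the two barriers, the blind forecast that the substituted carbon at unsubstituted carbon path would have the lower barrier does not hold: the barrier in electronic energy above the separated molecules at ωB97M-V/def2-TZVP//B3LYP-D3(BJ)/def2-SVP in the gas phase on the substituted carbon at substituted carbon path, -0.2 kcal/mol, and that on the substituted carbon at unsubstituted carbon path, -0.2 kcal/mol, are about the same.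

Now walk each path to its saddle point, where the reacting atoms form a ring of five atoms. Bond orders are Wiberg bond orders in the IAO basis, at B3LYP-D3(BJ)/def2-SVP. Begin with the route that joins C5 to C1. In the optimised structure, C5-C1 at the transition state of the substituted carbon at unsubstituted carbon path, 2.50 Å, is shorter than C8-C3, 2.56 Å. C5-C1 has made 17% of its change in bond order at the transition state of the substituted carbon at unsubstituted carbon path, and C8-C3 has made 16% of its change in bond order. Comparing this pair of bonds, at the transition state of the substituted carbon at unsubstituted carbon path, C5-C1 and C8-C3 are about equally far along.

Turn then to the route that joins C5 to C3. Here C8-C1 at the transition state of the substituted carbon at substituted carbon path, 2.50 Å, is shorter than C5-C3, 2.55 Å. C5-C3 has made 15% of its change in bond order at the transition state of the substituted carbon at substituted carbon path, and C8-C1 has made 18% of its change in bond order. For this pair, C8-C1 and C5-C3 are about equally far along at the transition state of the substituted carbon at substituted carbon path. Placed on the reaction path, the transition state is early in both paths.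

Back to your question about the orientation. Set side by side, the barrier in electronic energy above the separated molecules at ωB97M-V/def2-TZVP//B3LYP-D3(BJ)/def2-SVP in the gas phase of the substituted carbon at unsubstituted carbon path and that of the substituted carbon at substituted carbon path lie 0.0 kcal/mol apart, which counts as about the same. For the two orientations, the substituted carbon at substituted carbon path and the substituted carbon at unsubstituted carbon path lie too close to name a winner.

What about the products on the two sides of the fork? The reaction energy in electronic energy between the separate, relaxed molecules of the two sides at ωB97M-V/def2-TZVP//B3LYP-D3(BJ)/def2-SVP in the gas phase on the substituted carbon at substituted carbon path, -87.0 kcal/mol, and that on the substituted carbon at unsubstituted carbon path, -86.7 kcal/mol, are about the same.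

The method that produced the geometries has a pair of barriers as well, and the barrier in electronic energy above the separated molecules at B3LYP-D3(BJ)/def2-SVP in the gas phase on the substituted carbon at substituted carbon path, -3.0 kcal/mol, and that on the substituted carbon at unsubstituted carbon path, -3.0 kcal/mol, are about the same.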